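Begin with what the drawing shows, and nothing beyond it: `C[C:7](=O)[C@@:9]1(C)[CH:4]=[CH:1][C:6](c2ccc(C#N)cc2)=[CH:5]1>>C[C:7](=O)[C@H:5]1[C:9](C)=[CH:4][CH:1]=[C:6]1c1ccc(C#N)cc1`. On the left, ring carbon C9 carries a methyl group and the acetyl group, whose carbonyl carbon is C7. Beside C9 stands C5, which carries one hydrogen and is doubly bonded to C6, and C6 bears the cyanophenyl ring. On the other side of C9 stands C4, doubly bonded to C1. On the right, the acetyl group sits on C5, while the methyl group stays on C9. So C7-C5 forms and C7-C9 breaks. C9-C4 rises to a double bond, as does C6-C1, while C5-C6 and C1-C4 each drop to a single bond. As drawn, from left to right, this step is a [1,5]-sigmatropic shift of an acyl group around a cyclopentadiene ring.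

How high should the climb be? The forecaster reasoned that acyl groups were good migrating groups. It reasoned that the carbonyl carbon could bridge the two ring carbons and accept electron density from the ring. The forecaster argued that the cyanophenyl ring would stabilise negative charge on the ring fragment, and that the acetyl carbonyl would help to spread it. It concluded that these features would push the barrier down. As for the balance of the step, the forecaster expected the product to be favoured because it would have a more substituted diene and would lose the quaternary centre.

Before any figure can be trusted, one has to ask what it counts: what follows is electronic energy at ωB97M-V/def2-TZVP on geometries from B3LYP-D3(BJ)/def2-SVP in the gas phase wherever nothing else is named, with each barrier counted from the reactant at its lowest located minimum. How high, then, is the saddle point? The calculation finds a 20.2 kcal/mol barrier in electronic energy above the reactant at its lowest located minimum at ωB97M-V/def2-TZVP//B3LYP-D3(BJ)/def2-SVP in the gas phase. On the height of the climb: the blind forecast of 22.0 kcal/mol for the barrier in electronic energy above the reactant at its lowest located minimum at ωB97M-V/def2-TZVP//B3LYP-D3(BJ)/def2-SVP in the gas phase lies 1.8 kcal/mol over the calculated value and counts as a hit.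

Does that figure depend on the method? On the geometries optimised at B3LYP-D3(BJ)/def2-SVP, the saddle point's and those of the minima on both sides, the barrier in electronic energy above the reactant at its lowest located minimum in the gas phase comes to 17.0 kcal/mol at B3LYP-D3(BJ)/def2-SVP, 17.4 kcal/mol at B3LYP-D3(BJ)/def2-TZVP, 19.7 kcal/mol at ωB97X-D/6-311+G(d,p), 19.6 kcal/mol at ωB97X-D/def2-TZVP and 20.2 kcal/mol at ωB97M-V/def2-TZVP. What does each change amount to on its own? In electronic energy in the gas phase, the change from B3LYP-D3(BJ)/def2-SVP to B3LYP-D3(BJ)/def2-TZVP//B3LYP-D3(BJ)/def2-SVP moves the barrier, counted from the reactant at its lowest located minimum, by 0.4 kcal/mol, which counts as about the same. With a different functional, in electronic energy in the gas phase, the change from B3LYP-D3(BJ)/def2-SVP to ωB97X-D/6-311+G(d,p)//B3LYP-D3(BJ)/def2-SVP raises the barrier, counted from the reactant at its lowest located minimum, by 2.7 kcal/mol. With a different basis set on that functional, in electronic energy in the gas phase, the change from B3LYP-D3(BJ)/def2-SVP to ωB97X-D/def2-TZVP//B3LYP-D3(BJ)/def2-SVP raises the barrier, counted from the reactant at its lowest located minimum, by 2.6 kcal/mol.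

Does a surrounding continuum shift the saddle point? Going from the gas phase to a conductor-like polarizable continuum model of acetonitrile at B3LYP-D3(BJ)/def2-SVP, in electronic energy, moves the barrier, counted from the reactant at its lowest located minimum, by 0.8 kcal/mol, which counts as about the same, and going from the gas phase to the SMD (solvation model based on density) continuum model of acetonitrile at B3LYP-D3(BJ)/def2-SVP, in electronic energy, moves the barrier, counted from the reactant at its lowest located minimum, by 0.7 kcal/mol, which counts as about the same. For the other solvent, going from the gas phase to a conductor-like polarizable continuum model of toluene at B3LYP-D3(BJ)/def2-SVP, in electronic energy, moves the barrier, counted from the reactant at its lowest located minimum, by 0.4 kcal/mol, which counts as about the same, and going from the gas phase to the SMD (solvation model based on density) continuum model of toluene at B3LYP-D3(BJ)/def2-SVP, in electronic energy, moves the barrier, counted from the reactant at its lowest located minimum, by 0.3 kcal/mol, which counts as about the same.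

Where does the step lead? The path ends at a reaction energy of -4.6 kcal/mol in electronic energy between the minima at the two ends of the path at ωB97M-V/def2-TZVP//B3LYP-D3(BJ)/def2-SVP in the gas phase. The same two minima show a reaction energy of -6.5 kcal/mol in electronic energy between the minima at the two ends of the path at B3LYP-D3(BJ)/def2-SVP in the gas phase. The separated molecules give a reaction energy of -4.7 kcal/mol in electronic energy between the separate, relaxed molecules of the two sides at ωB97M-V/def2-TZVP//B3LYP-D3(BJ)/def2-SVP in the gas phase. The blind forecast of -5.0 kcal/mol for the reaction energy in electronic energy between the separate, relaxed molecules of the two sides at ωB97M-V/def2-TZVP//B3LYP-D3(BJ)/def2-SVP in the gas phase lies 0.3 kcal/mol under the calculated value and counts as a hit.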